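The labelled step reads `C=C/[CH:7]=[CH:3]\[CH:9]=[C:2](\C(F)(F)F)[CH2:5]CC>>C=C[CH2:7]/[CH:3]=[CH:9]\[C:2](C(F)(F)F)=[CH:5]\CC`.

The step drawn here, read from left to right, is a [1,5]-sigmatropic hydrogen shift.

What sits on the reacting atoms of the reactant, `C=C/[CH:7]=[CH:3]\[CH:9]=[C:2](/[CH2:5]CC)C(F)(F)F`? C2 carries a trifluoromethyl group and a propyl chain, and C5 is the carbon of that chain bonded to C2. C5 is a methylene carbon: it bears H5, one unnamed hydrogen and an ethyl group. C9 and C3 bear one hydrogen each. C7 bears one hydrogen and a vinyl group.

How are these atoms linked? Five carbons form an unbranched run: C5, C2, C9, C3, C7. Double bonds join C2 to C9 and C3 to C7, and a single bond joins C9 to C3. The vinyl group on C7 adds a third double bond, so the reactant is a conjugated triene, with C5 as a saturated carbon attached to it. Across the C2-C9 double bond, C3 stands cis to C5 and trans to the trifluoromethyl group. Across the C3-C7 double bond, C9 stands cis to the vinyl group.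

Which bonds to hydrogen change? The H5-C5 bond breaks and the H5-C7 bond forms. C5 and C7 are the two termini of the five-carbon run.

Which carbon-carbon bonds change? C5-C2 rises to a double bond. C2-C9 drops to a single bond. C9-C3 rises to a double bond. C3-C7 drops to a single bond. The bonds to the trifluoromethyl, ethyl and vinyl groups stay as drawn.

What is new in the product, `C=C[CH2:7]/[CH:3]=[CH:9]\[C:2](=[CH:5]\CC)C(F)(F)F`? The new double bonds C5-C2 and C9-C3 make up a conjugated diene. C5 now bears one hydrogen and the ethyl group, and C7 is a methylene carbon holding H5 between that diene and the vinyl group.

Counted from the reactant at its lowest located minimum; in this class one molecule passes through the saddle point; all at B3LYP-D3(BJ)/def2-SVP, geometries and harmonic frequencies too, as an ideal gas at 298.15 K and 1 atm. From electronic to Gibbs free energy a barrier adds three changes: zero-point energy, thermal enthalpy, and entropy times minus the temperature. In electronic energy 41.6 kcal/mol, in free energy 39.2 kcal/mol: this reaction's correction comes to -2.4 kcal/mol. In the 610 reactions counted for this class the median correction is -1.9 kcal/mol, four in five from -2.9 kcal/mol to -1.1 kcal/mol; here it lies inside that range. For a further reaction of the class: its electronic barrier less 1.9 kcal/mol, margin 1.0 kcal/mol: enough in at least four of five counted reactions. What the median correction gives here, 39.7 kcal/mol, misses the computed 39.2 kcal/mol by 0.5 kcal/mol: inside the margin.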